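Let us put the step on the board, with its labels, and read off the bonds that have to be made and broken: `C[C:3](C)=[S+:9][O-:5].CCOC(=O)[C:8]#[CH:1]>>CCOC(=O)[C:8]1=[CH:1][C:3](C)(C)[S:9][O:5]1`. C3-C1 and O5-C8 are the two new bonds. C3 carries the two methyl groups and C1 is the alkyne carbon that bears the hydrogen, so these two ends join. O5 closes onto C8, the alkyne carbon that bears the ester group. C3-S9 drops to a single bond. C1-C8 is a triple bond on the left of the arrow and a double bond in the ring on the right. S9 stays bonded to both C3 and O5 on the two sides of the arrow.

As drawn, from left to right, this step is a 1,3-dipolar cycloaddition of a sulfine (a thiocarbonyl oxide) to an alkyne.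

At the saddle point the reacting atoms form a ring of five atoms. The calculation optimises that saddle point and the minima on both sides at B3LYP-D3(BJ)/def2-SVP, and every other level we write on the board is a single point on those geometries. Three questions are open for us. How high does the saddle point stand above the two molecules apart? How much energy lies between the two sides of the arrow? And how far do those two numbers differ from one level to the next?

Barriers are counted from the separated molecules; unless something else is named they are given in electronic energy, in the gas phase, at B3LYP-D3(BJ)/def2-SVP. We begin with the level of the geometries, where the calculation gives a barrier in electronic energy above the separated molecules at B3LYP-D3(BJ)/def2-SVP in the gas phase that comes to 10.5 kcal/mol. For the whole step we write down a reaction energy of -62.9 kcal/mol in electronic energy between the separate, relaxed molecules of the two sides at B3LYP-D3(BJ)/def2-SVP in the gas phase.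

Now we move to the next entry on the board. What stands there for the saddle point? We write a barrier in electronic energy above the separated molecules at B3LYP-D3(BJ)/def2-TZVP//B3LYP-D3(BJ)/def2-SVP in the gas phase that comes to 18.5 kcal/mol. Set against B3LYP-D3(BJ)/def2-SVP, B3LYP-D3(BJ)/def2-TZVP//B3LYP-D3(BJ)/def2-SVP raises the barrier, counted from the separated molecules, by 8.0 kcal/mol, both in electronic energy in the gas phase. And the two sides of the arrow? Here the calculation has a reaction energy of -44.6 kcal/mol in electronic energy between the separate, relaxed molecules of the two sides at B3LYP-D3(BJ)/def2-TZVP//B3LYP-D3(BJ)/def2-SVP in the gas phase.

One more entry remains for us. For the saddle point we write a barrier in electronic energy above the separated molecules at B3LYP/6-31G(d)//B3LYP-D3(BJ)/def2-SVP in the gas phase that comes to 18.4 kcal/mol. Set against B3LYP-D3(BJ)/def2-SVP, B3LYP/6-31G(d)//B3LYP-D3(BJ)/def2-SVP raises the barrier, counted from the separated molecules, by 7.9 kcal/mol, both in electronic energy in the gas phase. Beside it, for the whole step, we write a reaction energy of -55.4 kcal/mol in electronic energy between the separate, relaxed molecules of the two sides at B3LYP/6-31G(d)//B3LYP-D3(BJ)/def2-SVP in the gas phase.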